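We begin with the frontier orbitals of the two molecules on the board, and partner A is `[CH:8]#[C:4][C:5](C)(C)[B:2](OC)OC`, which bears B2, C4, C5 and C8, and partner B is `[O:9]=[CH:1]C(F)(F)F`, which bears C1 and O9. For partner A, the calculation places the HOMO of partner A at -6.7 eV at B3LYP-D3(BJ)/def2-SVP and the LUMO of partner A at 0.9 eV at B3LYP-D3(BJ)/def2-SVP. Partner B has the HOMO of partner B at -8.3 eV at B3LYP-D3(BJ)/def2-SVP and the LUMO of partner B at -2.2 eV at B3LYP-D3(BJ)/def2-SVP. Which pairing of a filled orbital with an empty one is the closer? The gap from the HOMO of partner A to the LUMO of partner B at B3LYP-D3(BJ)/def2-SVP, 4.5 eV, is smaller than the gap from the HOMO of partner B to the LUMO of partner A at B3LYP-D3(BJ)/def2-SVP, 9.2 eV.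

Now the step itself, as drawn: `CO[B:2](OC)[C:5](C)(C)[C:4]#[CH:8].FC(F)(F)[CH:1]=[O:9]>>CO[B:2](OC)[O:9][C@H:1](C(F)(F)F)[CH:8]=[C:4]=[C:5](C)C`. The step drawn here, read from left to right, is a propargylboration of an aldehyde, in which the far end of the triple bond takes the carbonyl carbon over a ring of six.

What has to change? Read the drawing with me. Two bonds form, C8-C1 and B2-O9, and one breaks, C5-B2. Meanwhile, C8-C4 goes from a triple bond to a double bond, C4-C5 gains double-bond character, and O9-C1 drops to a single bond. Look also at what the reacting atoms carry. C5 bears two methyl groups, B2 bears two methoxy groups, and C1 bears the trifluoromethyl group and a hydrogen. So you have three questions to keep in mind. How long are the three bonds at the saddle point? How far has each one come? And at boron, where one bond arrives and another leaves, how do the two move relative to each other?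

Take the lengths. The optimised structure has lengths of 2.52 Å for C8-C1 and 1.72 Å for B2-O9 and 1.70 Å for C5-B2 at the transition state. For comparison, the breaking bond starts with a C5-B2 distance of 1.62 Å at the reactant end of the path. The two new bonds finish with a C8-C1 distance of 1.52 Å at the product end of the path and a B2-O9 distance of 1.37 Å.

How far has each bond come? For this we need a scale: the bond orders are of Wiberg's kind, in the IAO basis and the charges are IAO charges, at B3LYP-D3(BJ)/def2-SVP. C8-C1 has covered 14% of the way to its product bond order at the transition state. B2-O9 has covered 45% of the way to its product bond order, and C5-B2 has covered 17% of the way to its product bond order. On average the three forming and breaking bonds stand at 25% of their change in bond order, and this is an early transition state. What about the two bonds at boron? Along the path C5-B2 lags behind B2-O9. Is there a pause anywhere on the way? Along the path the bonds change in one stage.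

Which way has charge moved between the partners by this point? Partner A has taken up 0.07 e of charge at the transition state, and partner B has given up 0.07 e of charge at the transition state.

Let us turn to energies. Energies are given in free energy (harmonic, 1 atm) at ωB97M-V/def2-TZVP//B3LYP-D3(BJ)/def2-SVP in the gas phase and a barrier is counted from the complex of the two partners, unless something else is named. What does it cost to bend each partner into shape? The electronic distortion energy of partner A at B3LYP-D3(BJ)/def2-SVP in the gas phase, 24.1 kcal/mol, is larger than that of partner B, 4.0 kcal/mol. What do you get back once the bent partners meet? The calculation gives an electronic interaction energy of -28.4 kcal/mol between the two distorted partners at the transition state at B3LYP-D3(BJ)/def2-SVP in the gas phase.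

How high is the barrier, then? This step has an 11.8 kcal/mol barrier at ωB97M-V/def2-TZVP//B3LYP-D3(BJ)/def2-SVP in the gas phase, in free energy (harmonic, 1 atm), above the complex of the two partners. And where does the step end? The path closes with a reaction energy of -53.7 kcal/mol at ωB97M-V/def2-TZVP//B3LYP-D3(BJ)/def2-SVP in the gas phase, in free energy (harmonic, 1 atm), between the minima at the two ends of the path.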